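`O=C(c1ccc(-[c:1]2[n:5][s:9][c:8](=O)[o:7]2)o1)C(F)(F)F`

Let us begin with what sits on the ring we have drawn on the board. C1 carries a furan, and that furan in turn carries a trifluoroacetyl group. C1 is also bonded to N5 and O7. S9 stands next to N5, and C8 sits between S9 and O7 and bears the carbonyl oxygen. The heterocycle as drawn is a five-membered ring.

Now we write down the whole step: `O=C(c1ccc(-[c:1]2[n:5][s:9][c:8](=O)[o:7]2)o1)C(F)(F)F>>O=C(c1ccc([C:1]#[N+:5][S-:9])o1)C(F)(F)F.O=[C:8]=[O:7]`

The step drawn here, read from left to right, is a loss of carbon dioxide from a 1,3,4-oxathiazol-2-one to a nitrile sulfide.

We read the changes off the two sides. Two bonds break, C1-O7 and S9-C8. C8-O7 rises to a double bond as carbon dioxide leaves. C1-N5 is drawn as a triple bond on the right, with a positive charge on N5 and a negative charge on S9.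

What should we look for from the structures alone? The forecaster reasoned that the new fragment would be a strongly polarized, high-energy dipole. The forecaster expected that dipole to offset the stability of carbon dioxide, leaving the products above the reactant. The forecaster also reasoned that two ring bonds would break with only partial compensation at the saddle point. The barrier should then reflect that cost.

So how high is the climb? Energies are given in electronic energy at ωB97M-V/def2-TZVP//B3LYP-D3(BJ)/def2-SVP in the gas phase, unless something else is named, and a barrier is counted from the reactant at its lowest located minimum. We start from the bare electronic figure, and the calculation gives a 45.3 kcal/mol barrier in electronic energy above the reactant at its lowest located minimum at ωB97M-V/def2-TZVP//B3LYP-D3(BJ)/def2-SVP in the gas phase.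

The blind forecast of 36.0 kcal/mol for the barrier in electronic energy above the reactant at its lowest located minimum at ωB97M-V/def2-TZVP//B3LYP-D3(BJ)/def2-SVP in the gas phase lies 9.3 kcal/mol under the calculated value.

Let us now add the other terms one at a time. Next comes zero-point energy, with a 43.2 kcal/mol barrier in electronic energy with zero-point energy above the reactant at its lowest located minimum at ωB97M-V/def2-TZVP//B3LYP-D3(BJ)/def2-SVP in the gas phase. Moving on to enthalpy, we write a 43.7 kcal/mol barrier in enthalpy above the reactant at its lowest located minimum at ωB97M-V/def2-TZVP//B3LYP-D3(BJ)/def2-SVP in the gas phase. For the harmonic treatment of free energy we have a 42.1 kcal/mol barrier in free energy (harmonic, 1 atm) above the reactant at its lowest located minimum at ωB97M-V/def2-TZVP//B3LYP-D3(BJ)/def2-SVP in the gas phase. With the low modes treated after Grimme, we reach a 42.4 kcal/mol barrier in free energy (low modes after Grimme, 1 atm) above the reactant at its lowest located minimum at ωB97M-V/def2-TZVP//B3LYP-D3(BJ)/def2-SVP in the gas phase.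

The standard state names the pressure or concentration at which each species is taken to stand when its free energy is counted. With the molar standard state, we write a 42.1 kcal/mol barrier in free energy (harmonic, 1 M) above the reactant at its lowest located minimum at ωB97M-V/def2-TZVP//B3LYP-D3(BJ)/def2-SVP in the gas phase and a 42.4 kcal/mol barrier in free energy (low modes after Grimme, 1 M) above the reactant at its lowest located minimum at ωB97M-V/def2-TZVP//B3LYP-D3(BJ)/def2-SVP in the gas phase.

Where does the count begin? The minimum at the reactant end of the path is a starting point of its own, and from it we have a 45.3 kcal/mol barrier in electronic energy above the minimum at the reactant end of the path at ωB97M-V/def2-TZVP//B3LYP-D3(BJ)/def2-SVP in the gas phase.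

Where does the step lead? We first note a reaction energy in electronic energy between the minima at the two ends of the path at B3LYP-D3(BJ)/def2-SVP in the gas phase that comes to 7.2 kcal/mol. We then note a reaction energy in electronic energy between the minima at the two ends of the path at ωB97M-V/def2-TZVP//B3LYP-D3(BJ)/def2-SVP in the gas phase that comes to 18.4 kcal/mol. The calculation also has a reaction energy in electronic energy between the separate, relaxed molecules of the two sides at ωB97M-V/def2-TZVP//B3LYP-D3(BJ)/def2-SVP in the gas phase that comes to 22.5 kcal/mol.

The blind forecast of 6.0 kcal/mol for the reaction energy in electronic energy between the separate, relaxed molecules of the two sides at ωB97M-V/def2-TZVP//B3LYP-D3(BJ)/def2-SVP in the gas phase lies 16.5 kcal/mol under the calculated value.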